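`C[C:7](=[O:5])[SiH2:2]c1ccc(F)cc1`

Si2-O5 has to be made and Si2-C7 has to be broken in `C[C:7](=[O:5])[SiH2:2]c1ccc(F)cc1>>C[C:7][O:5][SiH2:2]c1ccc(F)cc1`. As drawn, from left to right, this step is a 1,2-shift of silicon from carbon to oxygen in an acylsilane.

The reactant is built around one carbonyl group. C7 carries the double bond to O5, a methyl group and Si2, which gives it three neighbours as drawn. O5 is bonded to C7 alone, as a terminal carbonyl oxygen. Si2 has four neighbours: C7, two hydrogens and one carbon of an aromatic six-membered ring. That ring bears a fluorine atom para to silicon. Both structures are drawn neutral, with no formal charge on any atom.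

Three bonds between the labelled atoms change. Si2-O5 forms. Si2-C7 breaks. C7-O5 drops to a single bond. The silicon centre keeps its two hydrogens and its aryl ring, and so it arrives on oxygen with the same three substituents that it carried on carbon. The methyl group stays on C7, and the fluorine stays on the aryl ring; neither appears among the bonds that change. The reacting atoms are therefore three, Si2, C7 and O5, and the connectivity among them is rewritten from a carbon that holds silicon and oxygen to an oxygen that holds silicon and carbon.

New in the product is the chain C7-O5-Si2, in which O5 bears two single bonds. C7 now bears two neighbours, the methyl group and O5, as a divalent carbene centre.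

The geometries come from B3LYP-D3(BJ)/def2-SVP; the barriers, electronic energies in the gas phase, count from the reactant at its lowest located minimum.

This step's barrier reads 34.8 kcal/mol at B3LYP-D3(BJ)/def2-SVP and 31.2 kcal/mol at B3LYP-D3(BJ)/def2-TZVP, a move by -3.6 kcal/mol.

Eight of ten of the 41 steps of its class computed alike show a move between -3.9 kcal/mol and -3.2 kcal/mol, with a median of -3.6 kcal/mol: this step lies inside that span.

In eight of ten or more of these steps the class's median, added to the barrier at B3LYP-D3(BJ)/def2-SVP, gave the barrier at B3LYP-D3(BJ)/def2-TZVP to within 0.4 kcal/mol: on a next step of the class computed alike allow for that much.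

On this step itself 34.8 kcal/mol with the median added gives 31.2 kcal/mol, 0.0 kcal/mol from the 31.2 kcal/mol at B3LYP-D3(BJ)/def2-TZVP: within that allowance; with nothing added the two barriers lie 3.6 kcal/mol apart; this step is itself among the 41 steps counted.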